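Read the groups off this step first: `COC[C:1](=O)[O:7]/[C:5](C)=[N:6]/C>>COC[C:1](=O)[N:6](C)[C:5](C)=[O:7]`. On the left, C1 carries a carbonyl oxygen and a methoxymethyl group, and it is bonded to O7. O7 is bonded to C5, which bears a methyl group and is double-bonded to N6, and N6 carries a methyl group of its own. What has to change? N6-C1 forms and O7-C1 breaks, while C5-O7 rises to a double bond and C5-N6 drops to a single bond. The step drawn here, read from left to right, is a Mumm rearrangement.

How hard should this be? The forecaster reasoned that an imine nitrogen should be a weak nucleophile. It pictured a tight cyclic arrangement of N6, C1, O7 and C5, and it expected that arrangement to cost energy. C1 would also have to pyramidalize. The forecaster argued that an intramolecular, concerted shift should ease the climb. It expected the methoxymethyl group to help the attack on C1. And the energy of the whole step? The forecaster expected the step to run clearly downhill. It reasoned that a carbon-oxygen double bond should replace a weaker carbon-nitrogen double bond. It thought that two acyl groups competing for one nitrogen should give back part of that gain.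

Where does the barrier land? The level is ωB97M-V/def2-TZVP//B3LYP-D3(BJ)/def2-SVP in the gas phase and the energies are given in electronic energy, unless something else is named; a barrier is counted from the reactant at its lowest located minimum. For this saddle point the calculation finds an 18.4 kcal/mol barrier in electronic energy above the reactant at its lowest located minimum at ωB97M-V/def2-TZVP//B3LYP-D3(BJ)/def2-SVP in the gas phase. The blind forecast of 27.0 kcal/mol for the barrier in electronic energy above the reactant at its lowest located minimum at ωB97M-V/def2-TZVP//B3LYP-D3(BJ)/def2-SVP in the gas phase was 8.6 kcal/mol too high.

Now go through the kinds of energy. Zero-point energy is the vibrational energy that a molecule keeps even at absolute zero. With it you reach a 17.7 kcal/mol barrier in electronic energy with zero-point energy above the reactant at its lowest located minimum at ωB97M-V/def2-TZVP//B3LYP-D3(BJ)/def2-SVP in the gas phase. Enthalpy brings you to a 17.5 kcal/mol barrier in enthalpy above the reactant at its lowest located minimum at ωB97M-V/def2-TZVP//B3LYP-D3(BJ)/def2-SVP in the gas phase. In free energy you have an 18.5 kcal/mol barrier in free energy (harmonic, 1 atm) above the reactant at its lowest located minimum at ωB97M-V/def2-TZVP//B3LYP-D3(BJ)/def2-SVP in the gas phase. What about the low modes? Their treatment gives an 18.2 kcal/mol barrier in free energy (low modes after Grimme, 1 atm) above the reactant at its lowest located minimum at ωB97M-V/def2-TZVP//B3LYP-D3(BJ)/def2-SVP in the gas phase. And the standard state? You can read an 18.5 kcal/mol barrier in free energy (harmonic, 1 M) above the reactant at its lowest located minimum at ωB97M-V/def2-TZVP//B3LYP-D3(BJ)/def2-SVP in the gas phase, and with both choices an 18.2 kcal/mol barrier in free energy (low modes after Grimme, 1 M) above the reactant at its lowest located minimum at ωB97M-V/def2-TZVP//B3LYP-D3(BJ)/def2-SVP in the gas phase.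

Next, hold the structures and vary the method. Keeping the structures of the saddle point and of the minima on both sides as B3LYP-D3(BJ)/def2-SVP gave them, the barrier in electronic energy above the reactant at its lowest located minimum in the gas phase is 16.7 kcal/mol at B3LYP-D3(BJ)/def2-SVP, 17.0 kcal/mol at B3LYP-D3(BJ)/6-31G(d), 20.8 kcal/mol at M06-2X/def2-TZVP, 17.9 kcal/mol at ωB97X-D/6-311+G(d,p) and 18.4 kcal/mol at ωB97M-V/def2-TZVP. How does each compare with the geometry's own level? With the same functional, set against B3LYP-D3(BJ)/def2-SVP, B3LYP-D3(BJ)/6-31G(d)//B3LYP-D3(BJ)/def2-SVP moves the barrier, counted from the reactant at its lowest located minimum, by 0.3 kcal/mol, which counts as about the same, both in electronic energy in the gas phase. With another functional, set against B3LYP-D3(BJ)/def2-SVP, M06-2X/def2-TZVP//B3LYP-D3(BJ)/def2-SVP raises the barrier, counted from the reactant at its lowest located minimum, by 4.1 kcal/mol, both in electronic energy in the gas phase. With a third, set against B3LYP-D3(BJ)/def2-SVP, ωB97X-D/6-311+G(d,p)//B3LYP-D3(BJ)/def2-SVP raises the barrier, counted from the reactant at its lowest located minimum, by 1.2 kcal/mol, both in electronic energy in the gas phase.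

Solvent comes last. For the first medium, going from the gas phase to a conductor-like polarizable continuum model of toluene at B3LYP-D3(BJ)/def2-SVP, in electronic energy, moves the barrier, counted from the reactant at its lowest located minimum, by 0.4 kcal/mol, which counts as about the same. With its other model, going from the gas phase to the SMD (solvation model based on density) continuum model of toluene at B3LYP-D3(BJ)/def2-SVP, in electronic energy, lowers the barrier, counted from the reactant at its lowest located minimum, by 1.4 kcal/mol. Now the second medium: going from the gas phase to a conductor-like polarizable continuum model of acetonitrile at B3LYP-D3(BJ)/def2-SVP, in electronic energy, moves the barrier, counted from the reactant at its lowest located minimum, by 0.8 kcal/mol, which counts as about the same. With its other model, going from the gas phase to the SMD (solvation model based on density) continuum model of acetonitrile at B3LYP-D3(BJ)/def2-SVP, in electronic energy, lowers the barrier, counted from the reactant at its lowest located minimum, by 1.2 kcal/mol.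

Where does the step lead? The path has a reaction energy of -19.4 kcal/mol in electronic energy between the minima at the two ends of the path at ωB97M-V/def2-TZVP//B3LYP-D3(BJ)/def2-SVP in the gas phase. The same path shows a reaction energy of -21.4 kcal/mol in electronic energy between the minima at the two ends of the path at B3LYP-D3(BJ)/def2-SVP in the gas phase. The step has a reaction energy of -16.5 kcal/mol in electronic energy between the separate, relaxed molecules of the two sides at ωB97M-V/def2-TZVP//B3LYP-D3(BJ)/def2-SVP in the gas phase. The blind forecast of -17.0 kcal/mol for the reaction energy in electronic energy between the separate, relaxed molecules of the two sides at ωB97M-V/def2-TZVP//B3LYP-D3(BJ)/def2-SVP in the gas phase was 0.5 kcal/mol too low, which counts as a hit.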